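Bonds to make in `C[N-:1][N+:9]#[C:3]C(F)(F)F.C/[CH:7]=[CH:4]/[N+](=O)[O-]>>C[N:1]1[N:9]=[C:3](C(F)(F)F)[C@@H:7](C)[C@@H:4]1[N+](=O)[O-]`: C3-C7 forms and N1-C4 forms, two new bonds. C7-C4, the alkene double bond, drops to a single bond. Nothing breaks outright as drawn. N1-N9 is drawn as a single bond on both sides of the arrow, so the drawing alone gives it no change. The step drawn here, read from left to right, is a 1,3-dipolar cycloaddition of a nitrile imine to an alkene.

The nitrile imine is `C[N-:1][N+:9]#[C:3]C(F)(F)F`. Reading along its chain: N1 bears a methyl group and the formal minus charge. N9 stands in the middle, bears the formal plus charge and has no substituent. C3 is triple-bonded to N9 as drawn and bears the trifluoromethyl group. So the ends of the chain are N1 and C3, and each end has one substituent: methyl on the nitrogen, trifluoromethyl on the carbon.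

The alkene is `C/[CH:7]=[CH:4]/[N+](=O)[O-]`. C4 bears the nitro group and one hydrogen. C7 bears a methyl group and one hydrogen. The methyl and nitro groups are drawn trans across C7-C4.

Now pair up the ends. N1 goes to C4 and C3 goes to C7, so the nitrogen end of the chain meets the carbon bearing the nitro group, and the carbon end meets the carbon bearing the methyl group.

The drawn product is `C[N:1]1[N:9]=[C:3](C(F)(F)F)[C@@H:7](C)[C@@H:4]1[N+](=O)[O-]`. Walking round it: N1, N9, C3, C7, C4 and back to N1, a five-membered ring. Each ring atom keeps what it brought: methyl on N1, trifluoromethyl on C3, methyl and hydrogen on C7, nitro and hydrogen on C4. N9 carries nothing further and is double-bonded to C3 in the drawing. The formal charges on N1 and N9 are gone, and the nitro group keeps its own pair. C4 and C7 are stereocentres, each specified in the drawing. C4 is now joined to N1, to C7 and to the nitro nitrogen. C7 is joined to C3 and C4. The trifluoromethyl group and the methyl group on C7 therefore stand on neighbouring ring atoms, and so do the methyl group on C7 and the nitro group on C4, and the nitro group on C4 and the methyl group on N1.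

How far a bond has come means the share that it has made of its change in Wiberg bond order between the path's two ends; energies are electronic, at B3LYP-D3(BJ)/def2-SVP, in the gas phase, counted from the complex of the two partners. The step has a barrier of 5.9 kcal/mol and a reaction energy of -59.1 kcal/mol. At the saddle point C3-C7 measures 2.21 Å (bond order 0.30) and N1-C4 measures 2.58 Å (bond order 0.15). At the saddle point the two forming bonds have come 22% of their way on the mean; its class, 273 steps computed alike, has a median of 23%, with eight of ten from 19% to 26%: this step lies inside that span. Cut in two at their median reaction energy, -56.0 kcal/mol, these steps part so: the more downhill half has its saddle points at a median of 22%, the other half at 25%: in this class the bonds have come less far at the saddle points of the more downhill steps; this step is of the more downhill half. Beside two other classes computed alike, from the most downhill on, each with its median reaction energy and the median of how far the bonds have come at its saddle points: this step's class, 273 steps: -56.0 kcal/mol, 23%; a transfer of two hydrogens from an amine borane to a carbonyl group, 97 steps: -15.3 kcal/mol, 38%; an electrocyclic ring opening of a cyclobutenone to a vinylketene, 632 steps: -1.5 kcal/mol, 59%. Within 4 points of the median of this step's class: there lie eight of ten or more of its steps, and so much a next step of the class has to allow for; less far the more downhill that next step is.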